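The bonds to be made and broken sit on the labelled atoms of this reaction: `C[CH2:9][C@@:4](C)(N)[CH2:2][CH:7]=O>>C[C:4](N)=[CH2:2].C[CH2:9][CH:7]=O`. C9-C7 has to be made, and C4-C9 and C2-C7 have to be broken. The steps of its class are taken from two public data sets and computed anew: those in which the same pattern of bonds between the same elements forms, breaks and changes in order.

The starting molecule, `C[CH2:9][C@@:4](C)(N)[CH2:2][CH:7]=O`, is an open-chain amino aldehyde. C7 is the aldehyde carbon, bearing its oxygen and one hydrogen, and it is joined to the methylene carbon C2. C2 is joined in turn to C4, a stereocentre with four different groups: the amino group, a methyl group, an ethyl group whose methylene carbon is C9, and C2 with the aldehyde at its end. C9 carries a methyl group of its own. In the reactant, C9 and C7 have no bond between them: C4 and C2 lie on the chain that links them.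

In this one step, one bond forms and two break, all three between carbon atoms. C9 parts from C4 and becomes attached to C7, and C7 parts from C2. The amino group, both methyl groups and the carbonyl oxygen stay on the atoms that bear them as drawn, and no bond to hydrogen changes. At the saddle point, C2, C4, C9 and C7 form a ring of four atoms.

Two molecules come out. One is the enamine `C[C:4](N)=[CH2:2]`: new in it is the double bond C4-C2, with C4 now bearing the amino group and a methyl group, and C2 a methylene end. The other is propanal, `C[CH2:9][CH:7]=O`: new in it is the bond C9-C7, with the ethyl group on the aldehyde carbon C7.

Geometries from B3LYP-D3(BJ)/def2-SVP; on them electronic energies in the gas phase, barriers from the minimum at the reactant end of the path. This step's barrier reads 64.0 kcal/mol at B3LYP/def2-SVP and 63.3 kcal/mol at B3LYP-D3(BJ)/def2-SVP, a move by -0.7 kcal/mol. Among the 413 steps of its class computed alike the median move is -0.5 kcal/mol; between -1.3 kcal/mol and +0.1 kcal/mol lie eight of ten: this step lies inside that span. A small median move, -0.5 kcal/mol: what counts on a next step of this class computed alike is the allowance, 0.8 kcal/mol around the barrier at B3LYP/def2-SVP with the median added: it held in eight of ten or more of these steps. On this step itself 64.0 kcal/mol with the median added gives 63.5 kcal/mol, 0.2 kcal/mol from the 63.3 kcal/mol at B3LYP-D3(BJ)/def2-SVP: within that allowance; with nothing added the two barriers lie 0.7 kcal/mol apart; this step is itself among the 413 steps counted.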